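The ketene `C[C:7](=[C:8]=O)C(C)C` carries a methyl group and an isopropyl group on C7, the carbon bonded to the ketene carbon C8. The aldehyde `[O:2]=[CH:9]CF` carries a fluoromethyl group on its carbonyl carbon C9. In the other member a methoxy group stands on C7 in place of the isopropyl group, giving the ketene `COC(C)=C=O`, and the aldehyde stays the same.

Which atoms react? C7-C9 and C8-O2 form, while C7-C8 and C9-O2 each drop to a single bond. The varied group sits directly on C7, an atom that gains a new bond. Each product is a four-membered lactone, `CC(C)[C@@]1(C)C(=O)O[C@@H]1CF` and `CO[C@@]1(C)C(=O)O[C@@H]1CF`.

What should the swap do to the barrier? The forecaster reasoned that fluorine on the neighbouring carbon would make C9 a better electrophile and C7 the nucleophile attacking it. The forecaster expected the lone pair of the methoxy group to raise the electron density at C7, probably mistakenly, since such a lone pair pushes π density mainly towards the far carbon, C8. It reasoned that this group should also destabilise the isolated ketene. An isopropyl group would be only a weak donor by comparison and would hinder the approach of the aldehyde to C7. The forecaster concluded that the methoxy member would have the lower barrier and guessed a figure for the gap.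

Now the barriers. Unless something else is named, an energy here is an electronic energy at ωB97M-V/def2-TZVP on geometries from B3LYP-D3(BJ)/def2-SVP in the gas phase, and a barrier is counted from the separated molecules. The blind forecast that the methoxy member would have the lower barrier holds: the barrier in electronic energy above the separated molecules at ωB97M-V/def2-TZVP//B3LYP-D3(BJ)/def2-SVP in the gas phase for the isopropyl member, 23.0 kcal/mol, is higher than that for the methoxy member, 14.8 kcal/mol. As for the size of the gap, the blind forecast of 3.0 kcal/mol for the gap by which the methoxy member would lie below the other, both barriers taken in electronic energy above the separated molecules at ωB97M-V/def2-TZVP//B3LYP-D3(BJ)/def2-SVP in the gas phase, came out 5.2 kcal/mol too small. In the calculation, the barrier in electronic energy above the separated molecules at ωB97M-V/def2-TZVP//B3LYP-D3(BJ)/def2-SVP in the gas phase of the isopropyl member lies 8.2 kcal/mol above that of the methoxy member.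

How far does this hang on the method? The barrier in electronic energy above the separated molecules at B3LYP-D3(BJ)/def2-SVP in the gas phase for the methoxy member, 9.7 kcal/mol, is lower than that for the isopropyl member, 19.2 kcal/mol.

What differs at the transition state? By bond order is meant the Wiberg bond order in the IAO basis, at B3LYP-D3(BJ)/def2-SVP. The transition state is early in both members. The bond to ask about is C7-C9, the new bond at the carbon that carries the changed group. C7-C9 at the transition state of the methoxy member, 2.26 Å, is longer than that bond at the transition state of the isopropyl member, 2.10 Å. The share of its change in bond order that C7-C9 has made at the transition state of the isopropyl member, 41%, is larger than that at the transition state of the methoxy member, 27%.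

Then the other new bond, C8-O2. The two members are about the same in the C8-O2 distance and the share of its change in bond order that C8-O2 has made, all at the transition state. At the transition state of the methoxy member, C7-C9 and C8-O2 are about equally far along.

Where does each step end? The reaction energy in electronic energy between the separate, relaxed molecules of the two sides at ωB97M-V/def2-TZVP//B3LYP-D3(BJ)/def2-SVP in the gas phase for the methoxy member, -44.3 kcal/mol, is lower than that for the isopropyl member, -37.7 kcal/mol.

Does the C7-C9 distance at the transition state go along with the barrier here?

In this pair the lower barrier in electronic energy above the separated molecules at ωB97M-V/def2-TZVP//B3LYP-D3(BJ)/def2-SVP in the gas phase goes with the longer C7-C9 distance at the transition state.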